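`FC(F)[C:6](=[CH2:4])[CH2:8][S:2][C:3]#[N:9]>>FC(F)[C:6]([CH2:4][N:9]=[C:3]=[S:2])=[CH2:8]`

`O=C[C:6](=[CH2:4])[CH2:8][S:2][C:3]#[N:9]>>O=C[C:6]([CH2:4][N:9]=[C:3]=[S:2])=[CH2:8]`

Each of the two reactions drawn here, read from left to right, is a [3,3]-sigmatropic rearrangement of an allylic cyanate or thiocyanate to an isocyanate or isothiocyanate.

One group on one carbon separates the two structures: C6 carries a difluoromethyl group in the difluoromethyl member and a formyl group in the formyl member. The rest of each starting molecule is the same. C6 is the middle carbon of a three-carbon allyl unit. It is double-bonded to the methylene C4 and single-bonded to the methylene C8, and C8 carries the sulfur S2. S2 in turn bears the cyano carbon C3, which is triple-bonded to the nitrogen N9. In both members N9-C4 forms and S2-C8 breaks. C4-C6 drops to a single bond, and C6-C8 rises to a double bond. C3-S2 rises to a double bond, and N9-C3 drops to a double bond. The changed group stands next to the two carbons that gain or lose a bond, C4 and C8, and C6 itself is the end of neither drawn bond change. Each product is an allylic isothiocyanate, with N9 on C4 and the changed group still on C6.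

Both levels are asked on one set of geometries, optimised at B3LYP-D3(BJ)/def2-SVP; for either member a barrier is the height above the reactant at its lowest located minimum; the kind of energy and the medium stay the same throughout: electronic energy, in the gas phase; two barriers that lie 1.0 kcal/mol or less apart count as too close to call.

At M06-2X/def2-TZVP the barrier is 25.9 kcal/mol for the difluoromethyl member and 27.1 kcal/mol for the formyl member, a gap of 1.2 kcal/mol with the difluoromethyl member as the lower.

At ωB97M-V/def2-TZVP, the difluoromethyl member has a barrier of 26.7 kcal/mol and the formyl member one of 27.9 kcal/mol: the difluoromethyl member has the lower one, by 1.2 kcal/mol.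

Between M06-2X/def2-TZVP and ωB97M-V/def2-TZVP the two barriers move by +0.8 kcal/mol (the difluoromethyl member) and +0.8 kcal/mol (the formyl member); the gap, the formyl member's barrier less the difluoromethyl member's, stays at +1.2 kcal/mol: no move, to the tenth.

With 206 pairs of 148 reactions of this class counted, by size, the median move is 2.4 kcal/mol for a barrier and 0.2 kcal/mol for a gap, and eight gaps of ten move by 0.3 kcal/mol or less; counted over the 139 pairs whose gap is called at M06-2X/def2-TZVP: the same order at ωB97M-V/def2-TZVP in 134, the other order in none, too close to call in 5; this pair is one of those counted.

When a further pair of the class is taken up, take the gap at M06-2X/def2-TZVP as the estimate of the gap at ωB97M-V/def2-TZVP, usually to within 0.3 kcal/mol; a single barrier is another matter: its median move, 2.4 kcal/mol, is at least twice the gap's, 0.2 kcal/mol; the 0.3 kcal/mol comes from the spread of the gaps' moves and holds nothing of the error of either level.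

The gap of this pair moves by 0.0 kcal/mol, which lies within the 0.3 kcal/mol of eight in ten; the difluoromethyl member has the lower barrier at M06-2X/def2-TZVP and at ωB97M-V/def2-TZVP alike: the order holds.

How often such an estimate holds was counted on some computed cases of the class; for further cases it may hold less often.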